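`c1ccc(O[C:8](/[CH:4]=[CH:9]\[CH:3]=[CH2:6])=[CH2:2])cc1>>c1ccc(O[C:8]2=[CH:4][CH:9]=[CH:3][CH2:6][CH2:2]2)cc1`

`c1coc([C:8](/[CH:4]=[CH:9]\[CH:3]=[CH2:6])=[CH2:2])n1>>c1coc([C:8]2=[CH:4][CH:9]=[CH:3][CH2:6][CH2:2]2)n1`

The two reactions drawn here belong to one class: read from left to right, each is a 6 pi electrocyclic ring closure.

Same in both the phenoxy member and the oxazol-2-yl member: an open chain of six carbons, running C2, C8, C4, C9, C3, C6, with double bonds drawn at C8-C2, C9-C4 and C6-C3 and single bonds at C4-C8 and C3-C9. Each reactant is a triene. Its two ends, C2 and C6, are methylene carbons, and C4, C9 and C3 each carry one hydrogen. The one bond that forms is C6-C2, and it closes the ring. No bond breaks as drawn. C8-C2 drops to a single bond, C9-C4 drops to a single bond and C6-C3 drops to a single bond, while C4-C8 rises to a double bond and C3-C9 rises to a double bond. The one group that changes sits on C8, which is bonded directly to C2, an end of the new bond. In the phenoxy member an oxygen links C8 to a benzene ring; in the oxazol-2-yl member C8 is bonded straight to the ring carbon between the oxygen and the nitrogen of a five-membered oxazole ring. Each product is a cyclohexadiene, a six-membered carbon ring that carries its group on C8.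

No lower barrier is named where the two lie within 1.0 kcal/mol; the numbers compared are electronic energies at B3LYP-D3(BJ)/def2-SVP; each structure is the one optimised in the gas phase, and the solvent model is laid on it by a single point; a barrier means, for both members, the height above the reactant at its lowest located minimum.

The phenoxy member's barrier stands at 26.9 kcal/mol and the oxazol-2-yl member's at 23.2 kcal/mol in the gas phase: the two lie 3.7 kcal/mol apart, and the oxazol-2-yl member has the lower barrier.

In a conductor-like polarizable continuum model of toluene, the phenoxy member has a barrier of 26.8 kcal/mol and the oxazol-2-yl member one of 23.1 kcal/mol: the two lie 3.7 kcal/mol apart, and the oxazol-2-yl member has the lower barrier.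

Between the gas phase and the conductor-like model of toluene the two barriers move by -0.1 kcal/mol (the phenoxy member) and -0.1 kcal/mol (the oxazol-2-yl member): taken as the oxazol-2-yl member's barrier less the phenoxy member's, the gap is -3.7 kcal/mol before the change and after, no move to the tenth.

Across 108 counted pairs of 88 reactions in this class, barriers move by 0.1 kcal/mol in the median, gaps by 0.1 kcal/mol, each taken without its sign; in eight of ten pairs the gap moves by 0.3 kcal/mol at most; 74 of the pairs have a gap that is called in the gas phase: in the conductor-like model of toluene the order is kept in 70 of these, turned round in none and too close to call in 4; this pair is among those counted.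

Where a further pair of the class comes in, take the gap in the gas phase as the estimate of the gap in the conductor-like model of toluene, usually to within 0.3 kcal/mol; a single barrier moves no further here than a gap: 0.1 kcal/mol in the median against 0.1 kcal/mol; what is counted is how the change of medium carries through a pair, not the error of the continuum model.

This pair's own move of the gap, 0.0 kcal/mol, lies within the 0.3 kcal/mol of eight in ten; the oxazol-2-yl member has the lower barrier in the gas phase and in the conductor-like model of toluene alike: the order holds.

How often such an estimate holds was counted on some computed cases of the class; for further cases it may hold less often.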